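`COC(=O)C1CCC[C:6](=[O+:9][O-:3])[CH2:5]CC1`

The bond to be made, H5-O3, and the bond to be broken, H5-C5, belong to the reaction `COC(=O)C1CCC[C:6](=[O+:9][O-:3])[CH2:5]CC1>>COC(=O)[C@@H]1CCC/[C:6]([O:9][OH:3])=[CH:5]\CC1`. The step drawn here, read from left to right, is a 1,4-shift of a hydrogen from the syn alkyl group of a carbonyl oxide to its end oxygen. Hydrogen shifts across the eight-membered ring were not computed, so the 1,4-shift is not shown to be the fastest path of this carbonyl oxide. The reactant is built on an eight-membered ring of carbon atoms with two substituted positions. C6 carries the carbonyl oxide, drawn with a double bond from C6 to O9, a formal positive charge on O9 and a formal negative charge on the terminal O3. The second substituted position lies opposite C6 across the ring, with three ring atoms between them along either side, and it bears a methyl ester group. C5 is a ring methylene bonded to C6, and H5 is one of its two hydrogens. In the product, the former H5 is bonded to O3, C5-C6 rises to a double bond and C6-O9 drops to a single bond. C6 now bears a neutral hydroperoxide group, and C5 is an alkene carbon with one hydrogen. The product is drawn with a defined geometry at the new double bond and a defined configuration at the ester-bearing carbon. On geometries from B3LYP-D3(BJ)/def2-SVP throughout: electronic energies in the gas phase, with barriers from the reactant at its lowest located minimum. At M06-2X/def2-TZVP this step's barrier is 19.0 kcal/mol, at ωB97M-V/def2-TZVP 18.1 kcal/mol: a move by -0.9 kcal/mol. Computed alike, 63 steps of its class show a median move of -1.0 kcal/mol; eight of ten of those steps lie between -1.2 kcal/mol and -0.7 kcal/mol: this step lies inside that span. For a next step computed alike, put the ωB97M-V/def2-TZVP barrier at the M06-2X/def2-TZVP barrier plus the class's median, allowance 0.3 kcal/mol: of the steps counted, eight of ten or more bear that out. With nothing added this step's barriers at M06-2X/def2-TZVP and at ωB97M-V/def2-TZVP lie 0.9 kcal/mol apart; after the median is added the sum, 18.0 kcal/mol, stands 0.1 kcal/mol away, within the allowance. This step does not belong to the 63 steps counted.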